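I look at `C=[CH:3]C` and `O=[C:6](O)[N:2](O)O` and begin where the forecaster began. The forecaster thought of a four-centre exchange, with four reacting atoms squeezed into a small ring. It reasoned that nothing around the two molecules would help to separate charge. The barrier should therefore be high.

Let me fix the bookkeeping myself. C3 carries H3 in propene. C6 is the carbonyl carbon of the other reactant, and it is bonded to N2, which bears two hydroxyl groups. C3-H3 breaks. N2-C6 breaks. C3-C6 forms. H3-N2 forms. The products are `C=[C:3](C)[C:6](=O)O` and `O[NH:2]O`. The reacting atoms are C3, C6, N2 and H3, and they make the ring of four at the transition state.

Back to the reasoning on the barrier. The forecaster argued that the vinylic hydrogen would be strongly bound and not acidic. It thought that the two hydroxyl groups would make the nitrogen a poor base. Both points should push the barrier up. Some relief was expected from the double bond of propene. The forecaster pictured the pi density on the carbon reaching for the carbonyl carbon while the hydrogen shifts toward nitrogen. Even with that help, the barrier should stay above that of an ordinary pericyclic reaction.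

Then the lengths. The forecaster assumed that the hydroxyl groups would weaken the nitrogen's conjugation with the carbonyl. It inferred that the bond from carbon to nitrogen would be weak and would be stretched a good deal at the saddle point. For the new bond between the carbons, it expected a value within the range it thought usual for four-centre transition states.

Then the position. The forecaster judged that both heavy-atom bonds would be partial to a like degree. It expected only a moderate release of energy. On both grounds it guessed a central transition state.

That is the forecast. Now I turn to the calculation.

The energies are electronic energies at B3LYP-D3/TZVP in the gas phase, each side as the set optimised it, each molecule on its own: the energies and the saddle point come from the RGD1 data set, which assigned the saddle point to this reaction with a trained classifier and reports no path followed from it at a DFT level. Ours are the bond orders (Wiberg, IAO basis) and the IAO charges, at B3LYP-D3(BJ)/def2-SVP on the set's geometries.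

I take the geometry of the ring before anything else. For the new carbon-carbon bond, the optimised saddle point has C3-C6 at 1.94 Å at the transition state. On that distance, the forecast of 1.95 Å for C3-C6 came out 0.01 Å too long, which counts as a hit. Next I want the bond from nitrogen to the carbonyl carbon. The same structure shows N2-C6 at 1.84 Å. The forecast of 2.10 Å for N2-C6 came out 0.26 Å too long. The hydrogen completes the ring, and I find H3-N2 at 1.32 Å and C3-H3 at 1.35 Å.

Lengths are one measure. Bond orders are the other, so I check them. The forming pair comes as C3-C6 with a bond order of 0.46 and H3-N2 with a bond order of 0.42. The breaking pair comes as C3-H3 with a bond order of 0.40 and N2-C6 with a bond order of 0.51.

How far has each bond come? On the two forming bonds: C3-C6 has made 46% of its change in bond order, and H3-N2 has made 46% of its change in bond order. On the two breaking bonds: C3-H3 has made 57% of its change in bond order, and N2-C6 has made 50% of its change in bond order. The four forming and breaking bonds have made 50% of their change in bond order on average. The analysis also gives a synchronicity of 0.95 at the transition state. Where the saddle point sits is the next question, and the blind forecast that the transition state would be central holds: the saddle point is central.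

Now the energies. I take the balance of the two sides, which is a reaction energy that comes to -5.3 kcal/mol. For the back reaction the data set has a 75.7 kcal/mol reverse barrier above the separate products. What remains is the forward climb, and it comes out as a barrier of 70.4 kcal/mol above the separate reactants. Concerning this height, the blind forecast of 72.0 kcal/mol for the barrier came out 1.6 kcal/mol too high, which counts as a hit.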